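How high is the barrier for `CCO[C:1]1=[CH:2][CH:7]=[CH:6][C@:8]1(C)[CH:3]=O>>CCO[C@@:1]1([CH:3]=O)[CH:2]=[CH:7][CH:6]=[C:8]1C`, and what does its transition state look like?

On seeing the structures, the forecaster reasoned that C3 was a carbonyl carbon whose empty pi orbital could accept density from the diene part of the ring. Before following that thought, let us read the drawing together. The ring has five carbons: C1, C2, C7, C6 and C8, with C1 and C8 as neighbours. In the reactant, C1 bears the ethoxy group and is double-bonded to C2, and C7 is double-bonded to C6. C8 is the saturated ring carbon, and it bears the methyl group and the formyl carbon C3. In the product, C1 is the saturated ring carbon and bears both the ethoxy group and C3. C2 is now double-bonded to C7, and C6 is double-bonded to C8, which keeps its methyl group. So C3-C8 breaks and C3-C1 forms. In the same step, C1-C2 drops to a single bond, C7-C6 drops to a single bond, C2-C7 rises to a double bond and C8-C6 rises to a double bond.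

Now back to the forecaster's line of thought. The forecaster argued that the empty orbital would make this shift considerably easier than the same shift of a methyl group or another saturated alkyl group. From that argument it guessed a value for the barrier. The forecaster pictured C3 bridging two ring carbons of similar kind at the saddle point. Such a carbon should sit nearly symmetrically between C1 and C8. The forecaster expected C3-C1 to be slightly shorter than C3-C8, and it guessed a value for each length. The forecaster concluded that the transition state would be central.

Now let us see what the calculation makes of the step. The step drawn here, read from left to right, is a [1,5]-sigmatropic shift of an acyl group around a cyclopentadiene ring.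

The height of the step comes next, and the convention has to be clear from the start: unless the sentence names something else, read every energy as electronic energy at PBE0-D3(BJ)/def2-TZVP on geometries from B3LYP-D3(BJ)/def2-SVP in the gas phase and every barrier as measured from the minimum at the reactant end of the path. Keeping the structures of the saddle point and of the minima on both sides as B3LYP-D3(BJ)/def2-SVP gave them, the barrier in electronic energy above the minimum at the reactant end of the path in the gas phase is 17.9 kcal/mol at B3LYP-D3(BJ)/def2-SVP, 18.3 kcal/mol at B3LYP/6-31G(d), 17.7 kcal/mol at B3LYP-D3(BJ)/6-31G(d), 17.4 kcal/mol at M06-2X/6-31G(d) and 15.5 kcal/mol at PBE0-D3(BJ)/def2-TZVP. The blind forecast of 24.0 kcal/mol for the barrier in electronic energy above the minimum at the reactant end of the path at PBE0-D3(BJ)/def2-TZVP//B3LYP-D3(BJ)/def2-SVP in the gas phase was 8.5 kcal/mol too high. The step as a whole comes with a 9.1 kcal/mol reaction energy at PBE0-D3(BJ)/def2-TZVP//B3LYP-D3(BJ)/def2-SVP in the gas phase, in electronic energy, between the minima at the two ends of the path.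

Let us turn to the geometry of the saddle point, taking one bond at a time. For the bond that breaks, the calculation has a C3-C8 distance of 1.54 Å at the reactant end of the path and a C3-C8 distance of 1.96 Å at the transition state. The forecast of 2.20 Å for C3-C8 was 0.24 Å too long. For the bond that forms, read from the opposite end of the path, the optimised structures have a C3-C1 distance of 1.57 Å at the product end of the path and a C3-C1 distance of 1.89 Å at the transition state. The forecast of 2.15 Å for C3-C1 was 0.26 Å too long.

Distances are one view of the saddle point, and bond orders and charges are another. Bond orders are Wiberg bond orders in the IAO basis and charges are IAO charges, at B3LYP-D3(BJ)/def2-SVP. The two bonds at the migrating carbon stand at a bond order of 0.43 for C3-C1 at the transition state and a bond order of 0.37 for C3-C8. Around the ring, the saddle point has a bond order of 1.32 for C8-C6 and a bond order of 1.45 for C2-C7. Two more ring bonds come in at a bond order of 1.22 for C1-C2 and a bond order of 1.41 for C7-C6. For the atoms at the centre of the change, the migrating carbon carries a charge of 0.27 e on C3 at the reactant end of the path and a charge of 0.24 e on C3 at the transition state. Its old partner has a charge of -0.02 e on C8 at the reactant end of the path and a charge of 0.01 e on C8 at the transition state, and its new partner has a charge of 0.21 e on C1 at the reactant end of the path and a charge of 0.19 e on C1 at the transition state.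

Set against the two ends of the path, C3-C1 has made 48% of its change in bond order, while C3-C8 has made 62% of its change in bond order. Along the path the bonds change in one stage. Where on the path does the saddle point stand? The two forming and breaking bonds have made 55% of their change in bond order on average at the transition state. The blind forecast that the transition state would be central holds: the saddle point is central.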